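`C/[CH:5]=[CH:2]\C.[H]/N=[C:1](/C)[NH2:3]`

The two reactions differ in one group only: the substituent on C5 of the alkene is a methyl group in `C/[CH:5]=[CH:2]\C` and an amino group in `C/[CH:2]=[CH:5]\N`. The other reactant, the amidine `[H]/N=C(/C)N`, is common to both. C5 is itself a reacting atom. In the drawn reaction of the methyl member, `C/[CH:5]=[CH:2]\C.[H]/N=[C:1](/C)[NH2:3]>>[H]/N=[C:1](/C)[C@H:2](C)[C@H:5](C)[NH2:3]`, C1-C2 forms, N3-C5 forms and C1-N3 breaks, and the reacting atoms make a ring of four atoms at the saddle point. The varied group thus sits directly on the carbon that receives N3, and one bond away from C2. What does this exchange do to the barrier? How far has each changing bond come at the saddle point, and where does the charge sit on the four ring atoms?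

On conventions: energies are given in electronic energy at B3LYP-D3/TZVP in the gas phase, unless something else is named, and a barrier is counted from the separate reactants, each as the data set optimised it on its own. The energies are the RGD1 data set's own, at B3LYP-D3/TZVP; the set assigned each saddle point to its reaction with a trained classifier and reports no path followed from any of them at a DFT level; bond orders and charges are ours, at B3LYP-D3(BJ)/def2-SVP on the data set's geometries. For the barrier, the calculation finds that from the methyl member to the amino member the barrier in electronic energy at B3LYP-D3/TZVP in the gas phase (above the separate reactants, each as the data set optimised it on its own) goes down by 6.2 kcal/mol, from 61.7 kcal/mol to 55.5 kcal/mol.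

The two saddle points can now be set side by side; by bond order is meant the Wiberg bond order in the IAO basis, by charge the IAO charge, at B3LYP-D3(BJ)/def2-SVP on the data set's geometries. The group stands on C5. The bond to ask about at once is N3-C5, and for it the computed bond orders say that at the transition state of the amino member, C1-C2 is further along than N3-C5. Next comes the amidine bond C1-N3, which breaks: at the transition state of the methyl member, C1-N3 is less advanced than C1-C2, and C1-C2 is further along than C1-N3 at the transition state of the amino member. Averaged over the bonds, the mean share of their change in bond order that the three forming and breaking bonds have made at the transition state of the amino member, 50%, is larger than that at the transition state of the methyl member, 44%. On the position of the saddle point between the two sides, the transition state is central in both members. As to how evenly the bonds change, the synchronicity at the transition state of the methyl member, 0.83, is larger than that at the transition state of the amino member, 0.74.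

The product side of each step is a single open-chain molecule, `[H]/N=C(/C)[C@H](C)[C@H](C)N` or `[H]/N=C(/C)[C@H](C)C(N)N`, and the reaction energy in electronic energy at B3LYP-D3/TZVP in the gas phase (between the molecules of the two sides, each as the data set optimised it on its own) for the methyl member, -9.4 kcal/mol, is lower than that for the amino member, -7.9 kcal/mol.

The charges on the ring atoms remain. At the substituted carbon, the charge on C5 at the transition state of the amino member, 0.10 e, is more positive than that at the transition state of the methyl member, 0.02 e. At the nitrogen that binds to it, the charge on N3 at the transition state of the amino member, -0.49 e, is more negative than that at the transition state of the methyl member, -0.42 e. At the amidine carbon, the charge on C1 at the transition state of the methyl member, 0.26 e, and that at the transition state of the amino member, 0.26 e, are about the same. And the charge on C2, the neighbour of the substituted carbon?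

In this pair the lower barrier in electronic energy at B3LYP-D3/TZVP in the gas phase goes with the less negative charge on C2 at the transition state.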